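`O=c1o[c:10](C(F)(F)F)[cH:8][cH:2][cH:1]1.CO[C:7]#[C:4]C>>CO[C:7]1=[C:4](C)[C@:10]2(C(F)(F)F)OC(=O)[C@H:1]1[CH:2]=[CH:8]2`

`CO[c:10]1[cH:8][cH:2][cH:1]c(=O)[o:9]1.CO[C:7]#[C:4]C>>CO[C@@:10]12[CH:8]=[CH:2][C@@H:1](C(=O)[O:9]1)[C:7](OC)=[C:4]2C`

The two reactions shown share their class: either one, taken from left to right as drawn, is a Diels-Alder reaction of a 2-pyrone with an alkyne.

One swap separates the two: the group on C10 is a trifluoromethyl group in the trifluoromethyl member and a methoxy group in the methoxy member. Left-hand side of each: a six-membered pyrone ring, with C1, C2, C8 and C10 in a row and a ring oxygen and the carbonyl carbon closing the ring, beside an alkyne whose triple bond C7-C4 carries a methoxy group on C7 and a methyl group on C4. Note to self: that methoxy group on C7 is a different group from the swapped one, and it is there in both members. Right-hand side of each: one molecule, a bridged bicyclic lactone. C1 and C10 are its bridgeheads, linked by three bridges of two atoms each: C2-C8, C7-C4, and the carbonyl carbon with the ring oxygen.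

Two bonds are new on the right in both members: C1-C7 and C10-C4. No bond drawn on the left is gone outright. C7-C4 drops to a double bond, C1-C2 and C8-C10 each drop to a single bond, and C2-C8 rises to a double bond.

The swapped group sits directly on an atom whose bonds change, on both sides. On the left, C10 holds it along with the ring oxygen and a double bond to C8; on the right, C10 holds it along with the ring oxygen, C8 and C4.

Lower means more negative or less positive, and a lower member is named only where the two differ by more than 1.0 kcal/mol; only the level changes; the reaction energies stay electronic and in the gas phase; the four numbers rest on the structures optimised at B3LYP-D3(BJ)/def2-SVP; both reaction energies are defined alike: the difference between the separate, relaxed molecules of the two sides, with the left-hand side subtracted.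

The trifluoromethyl member's reaction energy at M06-2X/def2-TZVP amounts to -41.5 kcal/mol, the methoxy member's to -34.8 kcal/mol: a difference of 6.7 kcal/mol, and the trifluoromethyl member lies lower.

At ωB97M-V/def2-TZVP, -47.4 kcal/mol is computed as the reaction energy of the trifluoromethyl member, -41.2 kcal/mol as that of the methoxy member; the trifluoromethyl member's reaction energy is the lower of the two, by 6.2 kcal/mol.

Run the methoxy member's reaction forwards and the trifluoromethyl member's backwards, on paper: the energy of that exchange is the methoxy member's reaction energy less the trifluoromethyl member's.

As the level changes, the trifluoromethyl member's reaction energy shifts by -5.9 kcal/mol, the methoxy member's by -6.4 kcal/mol: the difference goes from +6.7 kcal/mol to +6.2 kcal/mol, a change of 0.5 kcal/mol.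

For this class the count runs over 533 pairs, which draw on 315 reactions: the median shift of a reaction energy is 4.8 kcal/mol in size, the median change of a difference 0.5 kcal/mol; eight in ten differences change by 0.8 kcal/mol or less; a lower member can be named at M06-2X/def2-TZVP in 421 pairs: at ωB97M-V/def2-TZVP the same member is lower in 389, the other in none, and the call is too close in 32; this pair was itself counted.

For a pair of the class that was not counted, take the difference at ωB97M-V/def2-TZVP to be its value at M06-2X/def2-TZVP: within 0.8 kcal/mol of that value eight times out of ten; of the 421 ranked pairs the ranking survives in 389; single reaction energies are shifted at least twice as much, 4.8 kcal/mol against 0.5 kcal/mol in the median; whether either level is right in itself, these counts do not say.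

This pair: a change of 0.5 kcal/mol in the difference, within the 0.8 kcal/mol that covers eight pairs in ten; the trifluoromethyl member stays the lower member, at M06-2X/def2-TZVP and at ωB97M-V/def2-TZVP.

How often such an estimate holds was counted on some computed cases of the class; for further cases it may hold less often.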